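In `CC(C)[C:3]#[N+:1][O-:9]` the carbon C3 carries an isopropyl group and is joined through N1 to the oxide oxygen O9. In `[CH2:5]=[CH:8]SC` the methylthio group sits on C8, and C5 is an unsubstituted methylene end. C3-C5 forms and O9-C8 forms, so a ring closes in the product `CS[C@H]1CC(C(C)C)=NO1`; the methylthio group ends up on the carbon next to the ring oxygen. The reacting atoms make up a ring of five at the transition state.

The forecaster reasoned that the sulfur lone pair would bring the frontier orbitals of the two partners closer together and so ease the climb relative to an unactivated alkene. It reasoned that the isopropyl group on the dipole carbon would hamper the new carbon-carbon bond and partly offset that gain. For the reaction energy, the forecaster argued that pi bonds would be traded for two sigma bonds and that a high-energy dipole would be consumed. The release of energy was therefore expected to be strong.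

For every energy that comes next, the level is ωB97M-V/def2-TZVP//B3LYP-D3(BJ)/def2-SVP in the gas phase and the energies are given in electronic energy, unless something else is named; a barrier is counted from the separated molecules. The saddle point of the cycloaddition stands at a barrier of 11.0 kcal/mol in electronic energy above the separated molecules at ωB97M-V/def2-TZVP//B3LYP-D3(BJ)/def2-SVP in the gas phase. On the height of this climb: the blind forecast of 11.5 kcal/mol for the barrier in electronic energy above the separated molecules at ωB97M-V/def2-TZVP//B3LYP-D3(BJ)/def2-SVP in the gas phase came out 0.5 kcal/mol too high, which counts as a hit. The ring closure comes with a -50.7 kcal/mol reaction energy in electronic energy between the separate, relaxed molecules of the two sides at ωB97M-V/def2-TZVP//B3LYP-D3(BJ)/def2-SVP in the gas phase. The blind forecast of -46.0 kcal/mol for the reaction energy in electronic energy between the separate, relaxed molecules of the two sides at ωB97M-V/def2-TZVP//B3LYP-D3(BJ)/def2-SVP in the gas phase came out 4.7 kcal/mol too high.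

The same saddle point can be quoted in other kinds of energy. With the vibrational ground level included, the calculation has a barrier of 12.0 kcal/mol in electronic energy with zero-point energy above the separated molecules at ωB97M-V/def2-TZVP//B3LYP-D3(BJ)/def2-SVP in the gas phase. Thermal terms lead to a barrier of 11.4 kcal/mol in enthalpy above the separated molecules at ωB97M-V/def2-TZVP//B3LYP-D3(BJ)/def2-SVP in the gas phase. The free energy of activation is the free energy of the transition state counted from that of the starting molecules, the quantity that enters the rate constant. For this step it is a barrier of 24.7 kcal/mol in free energy (harmonic, 1 atm) above the separated molecules at ωB97M-V/def2-TZVP//B3LYP-D3(BJ)/def2-SVP in the gas phase. A different handling of the soft vibrations yields a barrier of 25.2 kcal/mol in free energy (low modes after Grimme, 1 atm) above the separated molecules at ωB97M-V/def2-TZVP//B3LYP-D3(BJ)/def2-SVP in the gas phase. A change of the standard state then leaves a barrier of 23.3 kcal/mol in free energy (low modes after Grimme, 1 M) above the separated molecules at ωB97M-V/def2-TZVP//B3LYP-D3(BJ)/def2-SVP in the gas phase.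

The level of theory is the next setting: keeping the structures of the saddle point and of the minima on both sides as B3LYP-D3(BJ)/def2-SVP gave them, the barrier in electronic energy above the separated molecules in the gas phase is 5.5 kcal/mol at B3LYP-D3(BJ)/def2-SVP, 11.2 kcal/mol at B3LYP/6-31G(d), 10.9 kcal/mol at M06-2X/6-311+G(d,p), 8.1 kcal/mol at PBE0-D3(BJ)/def2-TZVP and 11.0 kcal/mol at ωB97M-V/def2-TZVP. The medium comes last. For acetonitrile, going from the gas phase to the SMD (solvation model based on density) continuum model of acetonitrile at B3LYP-D3(BJ)/def2-SVP, in electronic energy, raises the barrier, counted from the separated molecules, by 1.9 kcal/mol. For toluene, going from the gas phase to the SMD (solvation model based on density) continuum model of toluene at B3LYP-D3(BJ)/def2-SVP, in electronic energy, raises the barrier, counted from the separated molecules, by 1.6 kcal/mol.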